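This case is best opened with the frontier orbitals of the two molecules in `Cl[C:4]#[N+:6][O-:8].C1C[C:5](=[O:2])C1>>Cl[C:4]1=[N:6][O:8][C:5]2(CCC2)[O:2]1`, where partner A is `[O-:8][N+:6]#[C:4]Cl`, which bears C4, N6 and O8, and partner B is `[O:2]=[C:5]1CCC1`, which bears O2 and C5. The level is ωB97M-V/def2-TZVP//B3LYP-D3(BJ)/def2-SVP in the gas phase and the energies are given in free energy (harmonic, 1 atm), unless something else is named; a barrier is counted from the separated molecules. The calculation places the HOMO of partner A at -7.2 eV at B3LYP-D3(BJ)/def2-SVP and the LUMO of partner A at -0.6 eV at B3LYP-D3(BJ)/def2-SVP. For the second reactant it has the HOMO of partner B at -6.8 eV at B3LYP-D3(BJ)/def2-SVP and the LUMO of partner B at -0.8 eV at B3LYP-D3(BJ)/def2-SVP. Which pairing of a filled orbital with an empty one has the narrower gap? The gap from the HOMO of partner A to the LUMO of partner B at B3LYP-D3(BJ)/def2-SVP, 6.5 eV, is larger than the gap from the HOMO of partner B to the LUMO of partner A at B3LYP-D3(BJ)/def2-SVP, 6.1 eV.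

As drawn, from left to right, this step is a 1,3-dipolar cycloaddition of a nitrile oxide to a carbonyl group.

The drawn structures define what has to change. In partner A, a chlorine atom sits on C4, which is triply bonded to N6; N6 bears a formal positive charge and O8 a formal negative one. In partner B, C5 belongs to a four-membered ring, with a methylene group on either side, and carries O2 through a double bond. Two bonds form, C4-O2 and O8-C5. The product contains a new five-membered ring of C4, N6, O8, C5 and O2, and C5 is shared with the four-membered ring. O2-C5 drops to a single bond, and C4-N6 is drawn double in the product. How long are the new bonds at the saddle point, and how far has each come? Which partner gives electrons, and what does each pay to reach its shape?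

The optimised saddle point, with a single imaginary frequency of 424i cm-1, has C4-O2 at 1.96 Å and O8-C5 at 2.19 Å at the transition state. The same two bonds end with C4-O2 measuring 1.35 Å at the product end of the path and O8-C5 measuring 1.43 Å. By bond order is meant the Wiberg bond order in the IAO basis, by charge the IAO charge, at B3LYP-D3(BJ)/def2-SVP. In these terms, C4-O2 has made 28% of its change in bond order at the transition state, and O8-C5 has made 27% of its change in bond order. C4-O2 and O8-C5 are about equally far along at the transition state, and the transition state is early. Among the bonds already present, the calculation finds a C4-N6 bond order of 2.07 at the transition state, an O2-C5 bond order of 1.58 and an O8-N6 bond order of 1.32. The path runs in one stage.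

On electron flow, the structure carries a net charge of 0.02 e on partner A at the transition state and a net charge of -0.02 e on partner B at the transition state. What does the bending of each partner cost? The electronic distortion energy of partner A at B3LYP-D3(BJ)/def2-SVP in the gas phase, 21.4 kcal/mol, is larger than that of partner B, 5.2 kcal/mol. Next comes an electronic interaction energy of -18.1 kcal/mol between the two distorted partners at the transition state at B3LYP-D3(BJ)/def2-SVP in the gas phase.

How high is the step, and where does it end? The climb comes out as a barrier of 25.3 kcal/mol in free energy (harmonic, 1 atm) above the separated molecules at ωB97M-V/def2-TZVP//B3LYP-D3(BJ)/def2-SVP in the gas phase. The step ends with a reaction energy in free energy (harmonic, 1 atm) between the separate, relaxed molecules of the two sides at ωB97M-V/def2-TZVP//B3LYP-D3(BJ)/def2-SVP in the gas phase that comes to -28.8 kcal/mol.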